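`C[C:1]1=[C:5](F)[C@H:4]2CC[C@@H:8]1[C:9]2=[O:3]>>C[C:1]1=[CH:8]CC[CH:4]=[C:5]1F.[C-:9]#[O+:3]`

`C[C:1]1=[C:5](c2ccccc2)[C@@H:4]2CC[C@H:8]1[C:9]2=[O:3]>>C[C:1]1=[CH:8]CC[CH:4]=[C:5]1c1ccccc1.[C-:9]#[O+:3]`

The two reactions drawn here belong to one class: read from left to right, each is a cheletropic loss of carbon monoxide from a cyclic ketone to a diene.

One swap and nothing else: C5 carries a fluorine atom in the fluoro member and a phenyl ring in the phenyl member. The rest of the skeleton is shared. Each reactant is a bicyclic ketone, built on a six-membered carbon ring of C1, C5, C4, two methylene groups and C8. The carbonyl carbon C9 bridges C4 and C8 as a one-atom link, with O3 double-bonded to it. C1 and C5 are the two ends of the ring's carbon-carbon double bond, and C1 also bears a methyl group.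

The bond changes are the same in both members. C4-C9 and C8-C9 break, and no new bond forms between atoms that were unbonded. Inside the ring, C5-C1 drops to a single bond, C4-C5 rises to a double bond, and C1-C8 rises to a double bond; outside it, C9-O3 rises to a triple bond.

The changed group sits on C5, which is no end of either breaking bond. C5 is bonded directly to C4, so the group stands next to a carbon that loses its bond to C9. The methyl group on C1 stands next to C8 in the same way.

C9 and O3 leave as carbon monoxide. The other product of each member is a six-membered ring diene that keeps the methyl group on C1 and the varied group on C5.

Both kinds of energy are asked on one set of geometries, optimised at B3LYP-D3(BJ)/def2-SVP, with the harmonic frequencies from there; no lower barrier is named where the two lie within 1.0 kcal/mol; all barriers here come from one level, B3LYP-D3(BJ)/def2-SVP, in the gas phase; either member's barrier starts from the reactant at its lowest located minimum; 298.15 K and 1 atm, ideal gas, are the conditions of the free energies.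

In electronic energy the barrier is 34.0 kcal/mol for the fluoro member and 36.6 kcal/mol for the phenyl member; the fluoro member's is the lower by 2.6 kcal/mol.

The barriers in free energy are 30.3 kcal/mol for the fluoro member and 33.2 kcal/mol for the phenyl member; the gap is 2.9 kcal/mol, and the lower barrier is the fluoro member's.

Going from electronic energy to free energy, the barrier of the fluoro member moves by -3.7 kcal/mol, that of the phenyl member by -3.4 kcal/mol; with its sign, as the phenyl member's barrier less the fluoro member's, the gap reads +2.6 kcal/mol and then +2.9 kcal/mol: a move of 0.3 kcal/mol.

With 320 pairs of 264 reactions of this class counted, barriers move by 3.0 kcal/mol in the median, gaps by 0.3 kcal/mol, each taken without its sign; in eight of ten pairs the gap moves by 0.8 kcal/mol at most; 131 of the pairs have a gap that is called in electronic energy: in free energy the order is kept in 111 of these, turned round in none and too close to call in 20; the count holds this pair too.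

Should a further pair of this class come up, the gap in free energy is usually found within 0.8 kcal/mol of the gap in electronic energy; against a gap's 0.3 kcal/mol, a barrier's own median move is 3.0 kcal/mol: twice as much or more; these numbers leave aside how near the harmonic treatment comes to the truth.

Here the gap moves by 0.3 kcal/mol and so lies within the 0.8 kcal/mol that eight of ten keep; the pair's order holds: the fluoro member has the lower barrier in electronic energy and in free energy.

How often such an estimate holds was counted on some computed cases of the class; for further cases it may hold less often.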